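`O=c1o[cH:8][cH:1][cH:2][c:7]1C(F)(F)F.CC(C)(C)[C:5]#[CH:3]>>CC(C)(C)[C:5]1=[CH:3][C@H:8]2OC(=O)[C@:7]1(C(F)(F)F)[CH:2]=[CH:1]2`

`O=c1o[cH:8][cH:1][cH:2][c:7]1Cl.CC(C)(C)[C:5]#[CH:3]>>CC(C)(C)[C:5]1=[CH:3][C@@H:8]2OC(=O)[C@@:7]1(Cl)[CH:2]=[CH:1]2`

As drawn, from left to right, either reaction is a Diels-Alder reaction of a 2-pyrone with an alkyne.

The single change between the two structures is the group on C7: the trifluoromethyl member carries a trifluoromethyl group there, and the chloro member carries a chlorine atom. Everything else in the drawings is shared. The pyrone is a six-membered ring holding one oxygen and, next to that oxygen, a carbonyl carbon. Going round from the ring oxygen, the atoms are C8, C1, C2 and C7, and C7 closes the ring at the carbonyl carbon. The partner in both reactions is a terminal alkyne: C3 carries a hydrogen, and C5 carries a tert-butyl group. Two bonds form, C7-C5 and C8-C3, and no bond breaks. The double bonds of the pyrone shift: C7-C2 and C1-C8 drop to single bonds, while C2-C1 rises to a double bond. C5-C3 drops from a triple to a double bond. The changed group sits directly on a reacting atom: C7 gains a bond to C5 and ends up bonded to the carbonyl carbon, C2, C5 and the group. C8 keeps its hydrogen and gains its bond to C3. Each product is a bridged bicyclic lactone: C7 and C8 are the bridgeheads, linked through C2-C1, through C5-C3, and through the carbonyl carbon and ring oxygen.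

Two barriers that lie 1.0 kcal/mol or less apart count as too close to call; all barriers here are electronic energies in the gas phase; one set of geometries, from B3LYP-D3(BJ)/def2-SVP, serves both levels; both members' barriers are counted from the separated molecules.

At B3LYP-D3(BJ)/def2-SVP the calculation gives 18.9 kcal/mol for the trifluoromethyl member and 17.6 kcal/mol for the chloro member; the gap is 1.3 kcal/mol, and the lower barrier is the chloro member's.

At ωB97M-V/def2-TZVP, the trifluoromethyl member has a barrier of 26.0 kcal/mol and the chloro member one of 24.4 kcal/mol: the two lie 1.6 kcal/mol apart, and the chloro member has the lower barrier.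

Going from B3LYP-D3(BJ)/def2-SVP to ωB97M-V/def2-TZVP, the barrier of the trifluoromethyl member moves by +7.1 kcal/mol, that of the chloro member by +6.8 kcal/mol; with its sign, as the chloro member's barrier less the trifluoromethyl member's, the gap reads -1.3 kcal/mol and then -1.6 kcal/mol: a move of 0.3 kcal/mol.

Across 533 counted pairs of 315 reactions in this class, 4.6 kcal/mol is the median size of a barrier's move and 0.6 kcal/mol that of a gap's; eight of ten gaps move by 1.4 kcal/mol or less; 344 of the pairs have a gap that is called at B3LYP-D3(BJ)/def2-SVP: at ωB97M-V/def2-TZVP the order is kept in 251 of these, turned round in 14 and too close to call in 79; the count holds this pair too.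

Where a further pair of the class comes in, carry the gap over from B3LYP-D3(BJ)/def2-SVP to ωB97M-V/def2-TZVP unchanged and allow 1.4 kcal/mol, which covers eight cases of ten; the barriers themselves move at least twice as far: 4.6 kcal/mol in the median against 0.6 kcal/mol; how true either level is lies outside these numbers.

This pair's own move of the gap, 0.3 kcal/mol, lies within the 1.4 kcal/mol of eight in ten; and the order stands: the lower barrier is the chloro member's at B3LYP-D3(BJ)/def2-SVP and at ωB97M-V/def2-TZVP.

How often such an estimate holds was counted on some computed cases of the class; for further cases it may hold less often.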